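`C/[N:7]=[N+:3](\C)[N-:8]C(=O)C(F)(F)F.C1C[CH:5]=[CH:9]O1`

Four bonds are at stake, N7-C5, N8-C9, N7-N3 and C5-C9, in the labelled reaction `C/[N:7]=[N+:3](\C)[N-:8]C(=O)C(F)(F)F.C1C[CH:5]=[CH:9]O1>>C[N:7]1[N:3](C)[N:8](C(=O)C(F)(F)F)[C@H:9]2OCC[C@@H:5]12`. The step drawn here, read from left to right, is a 1,3-dipolar cycloaddition of an azimine to an alkene. The azimine `C/[N:7]=[N+:3](\C)[N-:8]C(=O)C(F)(F)F` is an open chain of three nitrogen atoms with N3 in the middle. N3 carries a methyl group and the formal positive charge. N7 carries a second methyl group and is joined to N3 by the double bond as drawn. N8 carries the formal negative charge and a trifluoroacetyl group: the carbonyl carbon of that group is attached directly to N8, and the same carbon holds a trifluoromethyl group. The two ends of the chain thus bear different groups, a methyl group on N7 and an acyl group on N8.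

The alkene `C1C[CH:5]=[CH:9]O1` is a five-membered ring that contains one oxygen atom and two methylene groups. Its double bond joins C5 and C9. C9 is attached directly to the ring oxygen, and C5 is attached to a ring methylene group. Each of these two carbon atoms carries one hydrogen atom. The two ends of this double bond also bear different neighbours.

N7-C5 forms, joining the methyl-bearing end of the chain to the carbon next to the ring methylene group. N8-C9 forms, joining the acylated end of the chain to the carbon next to the ring oxygen. N7-N3 drops to a single bond, and C5-C9 drops to a single bond. The formal charges on N3 and N8 are gone in the product `C[N:7]1[N:3](C)[N:8](C(=O)C(F)(F)F)[C@H:9]2OCC[C@@H:5]12`, where N3 has three single bonds, to its methyl group, to N7 and to N8. C9 is now bound to two heteroatoms, the ring oxygen and N8.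

The product holds two five-membered rings that share one bond. One is the original ring with its oxygen atom, and the other consists of three nitrogen atoms and two carbon atoms. C5 and C9 are stereocentres in the product as drawn. The saddle point of this step has the exo shape, and the path was traced from it down to both ends. How far have N7-C5 and N8-C9 come at that point?

At B3LYP-D3(BJ)/def2-SVP in the gas phase: electronic energies, counted from the complex of the two partners; a bond's progress is the share made of its change in Wiberg bond order between the path's two ends. This step's barrier is 11.0 kcal/mol and its reaction energy -30.4 kcal/mol. The saddle point in numbers: N7-C5 2.07 Å (bond order 0.41) and N8-C9 2.29 Å (bond order 0.24). The 45 steps of its class, computed alike, have a median of 39% for how far the two forming bonds have come at the saddle point, and eight of ten lie between 35% and 41%; here it is 34% on the mean: this step lies at the lower edge of that span, within a point of its end. Cut in two at their median reaction energy, -26.9 kcal/mol, these steps part so: the more downhill half has its saddle points at a median of 38%, the other half at 40%: in this class the bonds have come less far at the saddle points of the more downhill steps; this step is of the more downhill half. Three classes, computed alike and ordered by their median reaction energies, each with that median and, behind it, the median of how far the bonds have come at its saddle points: 145 steps of the kind a 1,3-dipolar cycloaddition of an azide to an alkyne: -66.6 kcal/mol, 22%; this step's own class, 45 steps: -26.9 kcal/mol, 39%; 210 steps of the kind an electrocyclic ring opening of a cyclobutene: -9.5 kcal/mol, 45%. Eight of ten or more of the steps of this step's class keep within 4 points of its median; allow for as much on a next step of the class; less far the more downhill that next step is.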